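`[N-:5]=[N+:2]=[O:8].C1CC1[CH:7]=[CH2:1]>>C1CC1[C@@H:7]1[N:5]=[N:2][O:8][CH2:1]1`

`[N-:5]=[N+:2]=[O:8].COB(OC)[CH:7]=[CH2:1]>>COB(OC)[C@@H:7]1[N:5]=[N:2][O:8][CH2:1]1`

Each of the two reactions drawn here, read from left to right, is a 1,3-dipolar cycloaddition of nitrous oxide to an alkene.

One swap separates the two drawings: the cyclopropyl member has a three-membered carbon ring on C7, and the dimethoxyboryl member has a boron atom bearing two methoxy groups on C7, attached through boron. Everything else is shared. Nitrous oxide is the three-atom chain N5, N2, O8, drawn with a positive charge on N2 and a negative one on N5. The alkene in each member is a terminal one: C1 is a methylene end, C7 a carbon with one hydrogen and the group. For both members at once: O8-C1 forms and N5-C7 forms, the two new bonds. Nothing breaks outright. C1-C7 drops to a single bond, O8-N2 drops to a single bond, and N5-N2 is drawn double on both sides. The group sits directly on C7, an atom that gains a bond, and its own link to C7 stays untouched; C1, the other alkene carbon, has no group at all. Each product is a five-membered ring, running C7, N5, N2, O8, C1 and back to C7, with both formal charges gone. The group ends up as a substituent on ring carbon C7, a stereocentre as drawn.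

No lower barrier is named where the two lie within 1.0 kcal/mol; one set of geometries, from B3LYP-D3(BJ)/def2-SVP, serves both levels; the numbers compared are electronic energies in the gas phase; either member's barrier starts from the separated molecules.

At B3LYP-D3(BJ)/def2-SVP one finds a barrier of 24.8 kcal/mol for the cyclopropyl member and of 20.1 kcal/mol for the dimethoxyboryl member: the two lie 4.7 kcal/mol apart, and the dimethoxyboryl member has the lower barrier.

For the cyclopropyl member the barrier at B3LYP-D3(BJ)/def2-TZVP is 27.7 kcal/mol, for the dimethoxyboryl member it is 23.3 kcal/mol: the two lie 4.4 kcal/mol apart, and the dimethoxyboryl member has the lower barrier.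

Set against B3LYP-D3(BJ)/def2-SVP, B3LYP-D3(BJ)/def2-TZVP moves the cyclopropyl member's barrier by +2.9 kcal/mol and the dimethoxyboryl member's by +3.2 kcal/mol; the gap between the two, counted as the dimethoxyboryl member's barrier less the cyclopropyl member's, changes from -4.7 kcal/mol to -4.4 kcal/mol, by 0.3 kcal/mol.

Over 214 counted pairs, made of 201 reactions of this class, the median size of a barrier's move is 3.3 kcal/mol, that of a gap's move 0.2 kcal/mol; 0.5 kcal/mol or less is the move of eight gaps in ten; 120 of the pairs have a gap that is called at B3LYP-D3(BJ)/def2-SVP: at B3LYP-D3(BJ)/def2-TZVP the order is kept in 111 of these, turned round in none and too close to call in 9; the count takes in this pair too.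

Turning to a further pair of the class, the gap at B3LYP-D3(BJ)/def2-SVP carries over to B3LYP-D3(BJ)/def2-TZVP as it is, within 0.5 kcal/mol in eight cases of ten; a barrier by itself moves by 3.3 kcal/mol in the median, at least twice as far as a gap (0.2 kcal/mol); how true either level is lies outside these numbers.

Worked on this pair: a move of 0.3 kcal/mol, within the allowance of 0.5 kcal/mol; the dimethoxyboryl member has the lower barrier at B3LYP-D3(BJ)/def2-SVP and at B3LYP-D3(BJ)/def2-TZVP alike: the order holds.

How often such an estimate holds was counted on some computed cases of the class; for further cases it may hold less often.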